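Which molecules stand on each side of this step, and which bonds between its named atoms are new or gone?

In `C/[CH:7]=[CH:2]\Cl.Fc1cc(F)cc([C:4](=[O:5])[O:1][OH:10])c1>>C[C@@H:7]1[C@H:2](Cl)[O:10]1.Fc1cc(F)cc([C:4]([OH:5])=[O:1])c1`, C7 carries a methyl group and C2 a chlorine atom, each of these two carbons also bears one hydrogen, and a double bond joins them; in the second molecule a peroxy chain runs from C4 through O1 and O10 to H10, and C4 is attached to a benzene ring with two fluorine atoms.

As drawn, from left to right, this step is an epoxidation of an alkene by a peracid (the Prilezhaev reaction).

The alkene `C/C=C\Cl` has its methyl group and its chlorine atom cis across the double bond. The peracid `[O:5]=[C:4]([O:1][OH:10])c1cc(F)cc(F)c1` has its two fluorine atoms meta to the acid group and meta to each other, and its C4 is double bonded to O5 and single bonded to O1. Two molecules stand on the product side. The epoxide `C[C@H]1O[C@H]1Cl` is a three-membered ring of two carbons and one oxygen, with the methyl group on one carbon and the chlorine atom on the other. The carboxylic acid `O=C(O)c1cc(F)cc(F)c1` keeps the difluorinated benzene ring of the peracid.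

O10 passes from O1 to the two alkene carbons: O10-O1 breaks, and C7-O10 and C2-O10 are new bonds. C7-C2 drops to a single bond. H10 passes from O10 to O5: O10-H10 breaks, and H10-O5 forms. At the acid carbon, O1-C4 rises to a double bond and C4-O5 drops to a single bond. O5 is the hydroxyl oxygen of the product acid, and O1 is its carbonyl oxygen.

Electronic energies in the gas phase are used throughout; a reaction energy is the difference between the separate, relaxed molecules of the two sides; both levels are run on one set of geometries, from B3LYP-D3(BJ)/def2-SVP.

At B3LYP-D3(BJ)/def2-SVP this step's reaction energy is -50.3 kcal/mol; at ωB97M-V/def2-TZVP it is -52.1 kcal/mol; that is a shift of -1.8 kcal/mol.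

For this class (503 counted steps), the median shift is -2.0 kcal/mol and eight of ten fall between -2.8 kcal/mol and -1.4 kcal/mol; this step is among those counted and lies inside that span.

For a further step of this class, the reaction energy at ωB97M-V/def2-TZVP is estimated as the one at B3LYP-D3(BJ)/def2-SVP less 2.0 kcal/mol; the margin is 0.8 kcal/mol, as far as that span reaches from the median; the margin is on the shift between the two levels alone, not on how accurate either level is.

For this step the rule yields -50.3 kcal/mol less 2.0 kcal/mol, that is -52.3 kcal/mol, where ωB97M-V/def2-TZVP gives -52.1 kcal/mol; 0.2 kcal/mol apart, inside the margin.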